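What can be read off the drawing before any calculation is consulted? In `O=Cc1cccc([C:7]#[N+:9][S-:2])c1` a benzene ring with a formyl group sits on C7. C7 is triply bonded to N9, which carries a formal positive charge, and S2, at the far end of the chain, carries a formal negative charge. In `Cl[C:8]#[CH:3]` the two carbons of the triple bond are the atoms to tell apart: C8 bears chlorine and C3 bears hydrogen.

What has to be settled next is which atoms can meet. Two bonds form on either path, and the pairing is what differs. On the substituted carbon at sulfur path, `O=Cc1cccc([C:7]#[N+:9][S-:2])c1.Cl[C:8]#[CH:3]>>O=Cc1cccc(-[c:7]2[n:9][s:2][c:8](Cl)[cH:3]2)c1`, C7-C3 and S2-C8 form. Chlorine then stands on the carbon bonded to S2, and the hydrogen-bearing C3 is bonded to C7. On the substituted carbon at carbon path, `O=Cc1cccc([C:7]#[N+:9][S-:2])c1.Cl[C:8]#[CH:3]>>O=Cc1cccc(-[c:7]2[n:9][s:2][cH:3][c:8]2Cl)c1`, C7-C8 and S2-C3 form. Here the chlorine-bearing C8 is bonded to C7, the atom that carries the benzene ring, and the hydrogen-bearing C3 is bonded to S2. Each product holds a five-membered ring with nitrogen and sulfur side by side.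

Can the drawing alone say which pairing has the lower barrier? The forecaster reasoned that chlorine would be a mild perturbation of the alkyne, and it judged that any electronic preference would be weak. The forecaster expected a real penalty from chlorine next to the aryl group on C7 in the forming ring. It reasoned that sulfur would tolerate a neighbouring halogen well. The forecaster expected that the substituted carbon at sulfur path would have the lower barrier.

What follows is electronic energy at ωB97M-V/def2-TZVP on geometries from B3LYP-D3(BJ)/def2-SVP in the gas phase wherever nothing else is named, with each barrier counted from the separated molecules. On the barriers, the blind forecast that the substituted carbon at sulfur path would have the lower barrier does not hold: the barrier in electronic energy above the separated molecules at ωB97M-V/def2-TZVP//B3LYP-D3(BJ)/def2-SVP in the gas phase on the substituted carbon at carbon path, 12.1 kcal/mol, and that on the substituted carbon at sulfur path, 12.3 kcal/mol, are about the same.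

A pair of barriers still says nothing about the structures behind them. For each path, two things have to be known: how long the new bonds are at the transition state, and how far they have come. The bond orders are of Wiberg's kind, in the IAO basis, at B3LYP-D3(BJ)/def2-SVP. The optimised structure has C7-C3 at 2.31 Å and S2-C8 at 2.80 Å at the transition state of the substituted carbon at sulfur path. In bond order, C7-C3 stands at 18% of its change in bond order, and S2-C8 stands at 17% of its change in bond order. C7-C3 and S2-C8 are about equally far along at the transition state of the substituted carbon at sulfur path.

Does the other pairing look any different? Its saddle point shows C7-C8 at 2.38 Å and S2-C3 at 2.68 Å at the transition state of the substituted carbon at carbon path. Here C7-C8 stands at 17% of its change in bond order, and S2-C3 stands at 20% of its change in bond order. S2-C3 and C7-C8 are about equally far along at the transition state of the substituted carbon at carbon path.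

Where do these two points stand on the way from the separated molecules to the ring? The transition state is early in both paths.

Now the gap itself, the number a sceptic has to look at squarely. The barrier in electronic energy above the separated molecules at ωB97M-V/def2-TZVP//B3LYP-D3(BJ)/def2-SVP in the gas phase of the substituted carbon at sulfur path and that of the substituted carbon at carbon path lie 0.2 kcal/mol apart, which counts as about the same. The substituted carbon at carbon path and the substituted carbon at sulfur path lie too close to name a winner.

Does the product side separate the two paths? For the full reaction, the reaction energy in electronic energy between the separate, relaxed molecules of the two sides at ωB97M-V/def2-TZVP//B3LYP-D3(BJ)/def2-SVP in the gas phase on the substituted carbon at carbon path, -91.9 kcal/mol, and that on the substituted carbon at sulfur path, -92.3 kcal/mol, are about the same.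

And what of the barriers from the calculation that supplied the geometries? The barrier in electronic energy above the separated molecules at B3LYP-D3(BJ)/def2-SVP in the gas phase on the substituted carbon at carbon path, 8.3 kcal/mol, and that on the substituted carbon at sulfur path, 8.3 kcal/mol, are about the same.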